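The bonds to make and break in `ClC[C:6](CCl)=[O+:8][O-:9].Fc1ccccc1C[OH:7]>>Fc1ccccc1C[O:7][C:6](CCl)(CCl)[O:8][OH:9]` are three: C6-O7 forms, O9-H7 forms and O7-H7 breaks. The step drawn here, read from left to right, is an addition of the O-H bond of a single water or alcohol molecule across a carbonyl oxide, computed in the gas phase.

Start with the left-hand partner, `[O-:9][O+:8]=[C:6](CCl)CCl`. Its C6 carries two chloromethyl groups and a double bond to O8; O8 holds the positive formal charge, and O9, joined to O8, holds the negative one. Now the other partner, `[OH:7]Cc1ccccc1F`. You see an alcohol: O7 carries H7 and is joined through a methylene group to a benzene ring, with fluorine on the neighbouring ring carbon. What stands on the right of the arrow? The product, `[OH:9][O:8][C:6](CCl)(CCl)[O:7]Cc1ccccc1F`. C6 now holds O7 and O8 along with its two chloromethyl groups, O9 holds the former H7, and both formal charges are gone. C6-O8 drops to a single bond. So H7 passes from O7 to O9, and O7 takes up a bond to C6.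

That much you can read off the drawing; the rest comes from the calculation. A word on reading its numbers: unless the sentence names something else, read every energy as electronic energy at B3LYP-D3(BJ)/def2-SVP in the gas phase and every barrier as measured from the complex of the two partners. For the bonds, the bond orders are of Wiberg's kind, in the IAO basis. The path runs in one stage.

Where does the transition state lie on that path? 31% of the stretch of the path in which the bonds change lies before the transition state. And how far have the three drawn bonds come in bond order at that point? At the transition state the three forming and breaking bonds stand, on average, at 25% of their change in bond order; under 40% counts as early and over 60% as late, so it is early; the per cent of the stretch measures something else, the place on the way. How high is the climb to it? The climb comes to a 6.3 kcal/mol barrier above the complex of the two partners, in electronic energy at B3LYP-D3(BJ)/def2-SVP in the gas phase. Beside it stands a 6.3 kcal/mol barrier above the complex of the two partners, in electronic energy at ωB97M-V/def2-TZVP//B3LYP-D3(BJ)/def2-SVP in the gas phase.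

Next, the hydrogen: do O9-H7 and O7-H7 change together or one after the other? Along the path O9-H7 and O7-H7 change together. And where does each stand in its change? O9-H7 has made half of its change by 40% of the stretch of the path in which the bonds change, and O7-H7 has made half of its change by 40% of that stretch. What about C6-O7? C6-O7 has made half of its change by 42% of that stretch.

Now take the path point by point. Put your eye on H7, between O7 and O9, and on the pair C6 and O7. At 50% of the stretch of the path in which the bonds change, the electronic energy at B3LYP-D3(BJ)/def2-SVP in the gas phase is 2.5 kcal/mol below the complex of the two partners, with C6-O7 at 1.92 Å (bond order 0.58), O9-H7 at 1.02 Å (0.67), O7-H7 at 1.49 Å (0.21). Stay with the same atoms, H7, O7, O9 and C6, and move on along the path. At 96% of that stretch the energy is -27.8 kcal/mol, with C6-O7 at 1.43 Å (bond order 0.93), O9-H7 at 0.98 Å (0.80), O7-H7 at 1.84 Å (0.06). From the point at 96% of that stretch the energy has 3.9 kcal/mol yet to fall to the minimum at the product end of the path. For the whole step the calculation gives a -31.7 kcal/mol reaction energy between the minima at the two ends of the path, in electronic energy at B3LYP-D3(BJ)/def2-SVP in the gas phase.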